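Question: how does the step `CCOC(=O)[C:8]1=[C:2](OC)[C@@H:1]2CC[C@H:4]1[C:3]2=[O:6]>>CCOC(=O)[C:8]1=[CH:4]CC[CH:1]=[C:2]1OC.[C-:3]#[O+:6]` run, from its bonds to its energy?

Answer: C1-C3 and C4-C3 have to break, and no pair of atoms becomes newly bonded. Both breaking bonds end at the carbonyl carbon C3, which bridges C1 and C4.

As drawn, from left to right, this step is a cheletropic loss of carbon monoxide from a cyclic ketone to a diene.

The neighbours of the bridge carry the rest of the change. C1 is joined to C2, which bears the methoxy group, and C4 is joined to C8, which bears the ester group. In the drawn structures, C2-C8 drops to a single bond, C1-C2 rises to a double bond and so does C8-C4, while C3-O6 rises to a triple bond. C3 leaves with O6 as `[C-]#[O+]`, and the ring left behind in `CCOC(=O)C1=CCCC=C1OC` has six atoms. The bridge thus stands between two unlike ends.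

Do the two bonds to C3 go equally far at the saddle point, and where between reactant and product does that point lie? By bond order is meant the Wiberg bond order in the IAO basis, by charge the IAO charge, at B3LYP-D3(BJ)/def2-SVP. The path opens with C1-C3 measuring 1.55 Å at the reactant end of the path and C4-C3 measuring 1.54 Å. The saddle point shows C1-C3 at 2.26 Å and C4-C3 at 2.00 Å at the transition state. The bond order of C4-C3 at the transition state, 0.45, is larger than that of C1-C3, 0.31. C1-C3 stands at 66% of its change in bond order at the transition state, and C4-C3 stands at 52% of its change in bond order. The step has a synchronicity of 0.88 at the transition state, and along the path the bonds change in one stage. The saddle point is central.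

What becomes of the carbonyl group on its way out? The calculation gives a bond order of 2.25 for C3-O6 at the transition state. For the charge on the departing carbon, the path runs from C3 with a charge of 0.40 e at the reactant end of the path to C3 with a charge of 0.19 e at the transition state.

How high is the climb, and where does the step end? The level is ωB97M-V/def2-TZVP//B3LYP-D3(BJ)/def2-SVP in the gas phase, the energies are given in electronic energy and a barrier is counted from the minimum at the reactant end of the path, unless something else is named. To reach the saddle point, the molecule has to pass a barrier of 38.7 kcal/mol at ωB97M-V/def2-TZVP//B3LYP-D3(BJ)/def2-SVP in the gas phase, in electronic energy, above the minimum at the reactant end of the path. The step ends with a 5.9 kcal/mol reaction energy at ωB97M-V/def2-TZVP//B3LYP-D3(BJ)/def2-SVP in the gas phase, in electronic energy, between the minima at the two ends of the path.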